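`Clc1cccc([C:7]#[N+:9][O-:1])c1.C[C:3]#[C:4]Br`

Five atoms make up the ring in which the bonds change: C7, N9, O1, C3 and C4. Take them on no one's word and read them off the labels: `Clc1cccc([C:7]#[N+:9][O-:1])c1.C[C:3]#[C:4]Br>>C[c:3]1[o:1][n:9][c:7](-c2cccc(Cl)c2)[c:4]1Br`. The step drawn here, read from left to right, is a 1,3-dipolar cycloaddition of a nitrile oxide to an alkyne.

On the left, `[O-:1][N+:9]#[C:7]c1cccc(Cl)c1` has C7 bonded to the chlorinated benzene ring and drawn with a triple bond to N9, and N9 carries O1. N9 bears the positive formal charge and O1 the negative one. The other partner, `C[C:3]#[C:4]Br`, has a triple bond between C3 and C4, with the methyl group on C3 and the bromine on C4. In the product, `C[c:3]1[o:1][n:9][c:7](-c2cccc(Cl)c2)[c:4]1Br`, C7 is bonded to C4 and O1 is bonded to C3, while N9 stays bonded to both C7 and O1, and C3 stays bonded to C4. The methyl group remains on C3, the bromine on C4 and the chlorinated benzene ring on C7. Two bonds form, C7-C4 and O1-C3, and these two close the ring of five atoms.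

A drawing carries no energy and no bond order, and a sceptic asks for each of them in turn. Terms come ahead of numbers: what follows is electronic energy at B3LYP-D3(BJ)/def2-SVP in the gas phase, with each barrier counted from the complex of the two partners, wherever nothing else is named. Bond orders are Wiberg bond orders in the IAO basis and charges are IAO charges.

Where does the transition state lie? The transition state is reached at 23% of the stretch of the path in which the bonds change. What do C7-C4 and O1-C3 show at that place? 23% into the stretch of the path in which the bonds change, the electronic energy at B3LYP-D3(BJ)/def2-SVP in the gas phase stands at 19.2 kcal/mol above the complex of the two partners; C7-C4 is 2.28 Å long (bond order 0.24), O1-C3 is 2.31 Å long (0.19).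

How high is the barrier? The calculation gives a barrier of 19.2 kcal/mol in electronic energy above the complex of the two partners at B3LYP-D3(BJ)/def2-SVP in the gas phase. Beside it stands a barrier of 21.1 kcal/mol in electronic energy above the complex of the two partners at ωB97M-V/def2-TZVP//B3LYP-D3(BJ)/def2-SVP in the gas phase.

How far have C7-C4 and O1-C3 come at the transition state, measured by bond order? The two forming bonds have made 18% of their change in bond order at the transition state, on average: by that measure (under 40% early, over 60% late) it is early; where it lies on the way, in per cent of the stretch, is another measure. The path has a single stage.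

The atoms to watch next are again C7 and C4, then O1 and C3. What has become of C7-C4 and O1-C3 further along the path? 75% into the stretch of the path in which the bonds change, the electronic energy at B3LYP-D3(BJ)/def2-SVP in the gas phase stands at 27.0 kcal/mol below the complex of the two partners; C7-C4 is 1.63 Å long (bond order 0.99), O1-C3 is 1.79 Å long (0.77). Careful here: the point at 75% of that stretch is not the path's end: its energy stands 48.9 kcal/mol above the minimum at the product end of the path. The step has a reaction energy that comes to -75.9 kcal/mol in electronic energy between the minima at the two ends of the path at B3LYP-D3(BJ)/def2-SVP in the gas phase.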